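The forecaster's first thought began at this drawing: `C/[N+:5]([CH2-:6])=[CH:9]/C.C[C:2](C)=[CH:1]CC#N>>C[N:5]1[CH2:6][C:2](C)(C)[C@H:1](CC#N)[C@@H:9]1C`. As drawn, from left to right, this step is a 1,3-dipolar cycloaddition of an azomethine ylide to an alkene. Partner A is `[CH2-:6]/[N+:5](C)=[CH:9]\C`, which bears N5, C6 and C9, and partner B is `C[C:2](C)=[CH:1]CC#N`, which bears C1 and C2.

The forecaster thought first of partner A: nothing on it would stabilise the dipole. It reasoned that the filled frontier orbital of partner A would lie high.

I stop there and read the drawing myself. I settle each point before I take the next. N5 carries a methyl group and stands between C6 and C9. N5 has a formal positive charge and C6 a formal negative charge. C6 is a bare methylene end. C9 carries a methyl group and one hydrogen. In partner B, C2 carries two methyl groups. C1 carries one hydrogen and a cyanomethyl chain. The cyano group stands at the end of that chain, one methylene away from C1. Two bonds form, C9-C1 and C6-C2. C9-N5 drops to a single bond, and C1-C2 drops to a single bond. The product is a five-membered ring holding N5, C6, C2, C1 and C9. C2 ends up quaternary, and C1 and C9 become stereocentres.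

Back to the forecast. The forecaster expected donation from partner A into partner B to drive the step. It reasoned that this donation would keep the intrinsic barrier in check. The forecaster reasoned that the methylene would insulate the cyano group from the alkene. It expected a mild effect on the acceptor orbital of partner B. The forecaster thought a trisubstituted alkene would be a sluggish partner. The two methyl groups on C2 should make the approach of C6 difficult. The forecaster concluded that the donation and the methyl groups would pull against each other in the barrier.

Then the distances. The forecaster expected C6-C2 to stay long because C6 would have to reach the doubly substituted C2. It expected C9-C1 to be the shorter contact because C1 would be the accessible carbon with one substituent. It pictured an early transition state because the ring closure should be exothermic and should build two strong sigma bonds.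

That is the forecast. Now I turn to the calculation and take one thing at a time.

I start with the saddle point itself. At the transition state the reacting atoms form a ring of five atoms, and the arrangement is exo. The structure has a single imaginary frequency of 311i cm-1, and the path runs in one stage. I follow the motion in that mode. C9-C1 makes up 39% of the stretching of the two forming bonds in the imaginary mode, and C6-C2 makes up 61% of the stretching of the two forming bonds in the imaginary mode.

Now I measure the two contacts. The optimised structure has C9-C1 at 2.53 Å at the transition state. The forecast of 2.20 Å for C9-C1 came out 0.33 Å too short. On the second contact, the same structure has C6-C2 at 2.42 Å. The forecast of 2.45 Å for C6-C2 came out 0.03 Å too long, which counts as a hit. For scale, I look at the finished ring, with C9-C1 at 1.56 Å at the product end of the path and C6-C2 at 1.57 Å.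

Next question: how far have the bonds come? Charges are IAO charges and bond orders are Wiberg bond orders in the IAO basis, at B3LYP-D3(BJ)/def2-SVP. I find C9-C1 with a bond order of 0.24 at the transition state and C6-C2 with a bond order of 0.27. Elsewhere in the ring I find C9-N5 with a bond order of 1.32, C6-N5 with a bond order of 1.31 and C1-C2 with a bond order of 1.58. C9-C1 has covered 25% of the way to its product bond order, and C6-C2 has covered 28% of the way to its product bond order. C6-C2 and C9-C1 are about equally far along at the transition state, with a synchronicity of 0.94 at the transition state. On average the two forming bonds stand at 27% of their change in bond order at the transition state. The blind forecast that the transition state would be early holds: the saddle point is early.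

I check the charge too. At C6 the path begins with -0.44 e on C6 at the reactant end of the path, and the saddle point has -0.29 e on C6 at the transition state. Partner A has given up 0.16 e of charge at the transition state, and partner B has taken up 0.16 e of charge at the transition state.

Energy comes at the end, and I fix the terms before any figure. Unless something else is named, barriers are counted from the separated molecules and given in electronic energy, in the gas phase, at PBE0-D3(BJ)/def2-TZVP//B3LYP-D3(BJ)/def2-SVP. I price the shapes first. The electronic distortion energy of partner A at B3LYP-D3(BJ)/def2-SVP in the gas phase, 8.9 kcal/mol, and that of partner B, 8.9 kcal/mol, are about the same. Against that cost stands an electronic interaction energy of -17.4 kcal/mol between the two distorted partners at the transition state at B3LYP-D3(BJ)/def2-SVP in the gas phase. The full step ends with a -67.3 kcal/mol reaction energy at PBE0-D3(BJ)/def2-TZVP//B3LYP-D3(BJ)/def2-SVP in the gas phase, in electronic energy, between the separate, relaxed molecules of the two sides.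

Now the climb itself. Keeping the structures of the saddle point and of the minima on both sides as B3LYP-D3(BJ)/def2-SVP gave them, the barrier in electronic energy above the separated molecules in the gas phase is 4.3 kcal/mol at M06-2X/def2-TZVP, 3.6 kcal/mol at ωB97X-D/6-311+G(d,p) and 3.4 kcal/mol at PBE0-D3(BJ)/def2-TZVP. The blind forecast of 14.0 kcal/mol for the barrier in electronic energy above the separated molecules at PBE0-D3(BJ)/def2-TZVP//B3LYP-D3(BJ)/def2-SVP in the gas phase came out 10.6 kcal/mol too high.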